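Four bonds have to change in `CC[C:4]1=[CH:2][C:6](=O)[C@@H:5]1F>>CC/[C:4]([CH:2]=[C:6]=O)=[CH:5]/F`. C6-C5 breaks, and it is the only bond that has to be broken; no bond has to be made between atoms that start apart. C6-C2 rises to a double bond and C4-C5 rises to a double bond, while C2-C4 drops to a single bond. Read from the labels, C5 carries the fluorine, C4 the ethyl group and C6 the oxygen. The reactant is drawn with a ring of four carbon atoms and the product as an open chain, so the ring opens.

As drawn, from left to right, this step is an electrocyclic ring opening of a cyclobutenone to a vinylketene.

The saddle point and the minima on both sides were optimised at B3LYP-D3(BJ)/def2-SVP, and every other level discussed here is a single point on those geometries. This discussion concerns this one saddle point alone. How high is the barrier of the step, and how far does that number differ from level to level? What does a change of basis set alone do to it, and what does a change of functional do? What is the energy between the two sides at each level?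

The level is B3LYP-D3(BJ)/def2-SVP in the gas phase and the energies are given in electronic energy, unless something else is named; a barrier is counted from the reactant at its lowest located minimum.

Take the basis set alone. Set against B3LYP-D3(BJ)/def2-SVP, B3LYP-D3(BJ)/def2-TZVP//B3LYP-D3(BJ)/def2-SVP moves the barrier, counted from the reactant at its lowest located minimum, by 0.8 kcal/mol, which counts as about the same, both in electronic energy in the gas phase. Now the functional changes, with the basis set of that last level kept. Set against B3LYP-D3(BJ)/def2-SVP, PBE0-D3(BJ)/def2-TZVP//B3LYP-D3(BJ)/def2-SVP raises the barrier, counted from the reactant at its lowest located minimum, by 2.3 kcal/mol, both in electronic energy in the gas phase. A third functional comes in on the same basis set. Set against B3LYP-D3(BJ)/def2-SVP, ωB97M-V/def2-TZVP//B3LYP-D3(BJ)/def2-SVP raises the barrier, counted from the reactant at its lowest located minimum, by 3.5 kcal/mol, both in electronic energy in the gas phase. Two levels remain, which share a functional and differ in basis set. Set against B3LYP-D3(BJ)/def2-SVP, ωB97X-D/6-311+G(d,p)//B3LYP-D3(BJ)/def2-SVP raises the barrier, counted from the reactant at its lowest located minimum, by 4.6 kcal/mol, both in electronic energy in the gas phase. The remaining one uses the basis set of the geometry's own level. Set against B3LYP-D3(BJ)/def2-SVP, ωB97X-D/def2-SVP//B3LYP-D3(BJ)/def2-SVP raises the barrier, counted from the reactant at its lowest located minimum, by 5.1 kcal/mol, both in electronic energy in the gas phase.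

The barriers themselves come in the same order of levels. The barrier in electronic energy above the reactant at its lowest located minimum in the gas phase, always with the saddle point and the minima on both sides as optimised at B3LYP-D3(BJ)/def2-SVP, comes to 35.0 kcal/mol at B3LYP-D3(BJ)/def2-SVP, 34.3 kcal/mol at B3LYP-D3(BJ)/def2-TZVP, 37.3 kcal/mol at PBE0-D3(BJ)/def2-TZVP, 38.5 kcal/mol at ωB97M-V/def2-TZVP, 39.7 kcal/mol at ωB97X-D/6-311+G(d,p) and 40.1 kcal/mol at ωB97X-D/def2-SVP.

The energy between the two sides is the question still open. Going from the ring `CCC1=CC(=O)[C@@H]1F` to the open chain `CC/C(C=C=O)=C/F`, the calculation gives a reaction energy of -4.5 kcal/mol in electronic energy between the separate, relaxed molecules of the two sides at B3LYP-D3(BJ)/def2-SVP in the gas phase. With the basis set changed, there is a reaction energy of -5.2 kcal/mol in electronic energy between the separate, relaxed molecules of the two sides at B3LYP-D3(BJ)/def2-TZVP//B3LYP-D3(BJ)/def2-SVP in the gas phase. The two further functionals on that basis set bring a reaction energy of -0.1 kcal/mol in electronic energy between the separate, relaxed molecules of the two sides at PBE0-D3(BJ)/def2-TZVP//B3LYP-D3(BJ)/def2-SVP in the gas phase and a reaction energy of -0.8 kcal/mol in electronic energy between the separate, relaxed molecules of the two sides at ωB97M-V/def2-TZVP//B3LYP-D3(BJ)/def2-SVP in the gas phase. The two levels that share a functional give a reaction energy of 0.5 kcal/mol in electronic energy between the separate, relaxed molecules of the two sides at ωB97X-D/6-311+G(d,p)//B3LYP-D3(BJ)/def2-SVP in the gas phase and a reaction energy of 0.2 kcal/mol in electronic energy between the separate, relaxed molecules of the two sides at ωB97X-D/def2-SVP//B3LYP-D3(BJ)/def2-SVP in the gas phase.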